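Which bonds change between the labelled atoms in the reaction `C1CC([C@@H:3]2[C@H:7]3[CH:8]=[CH:5][C@H:4]([CH:11]=[CH:6]3)[CH2:9]2)C1>>[cH:5]1[cH:8][cH:7][cH:6][cH:11][cH:4]1.C1CC([CH:3]=[CH2:9])C1`, and what sits at those atoms?

The step drawn here, read from left to right, is a retro-Diels-Alder loss of an alkene from a bicyclooctadiene to an arene.

The one substituent on the bicyclic skeleton of the reactant is a cyclobutyl group on C3. C3 bears that group and one hydrogen, and its neighbour C9 is a methylene carbon. Three bridges join the bridgehead carbons C7 and C4, and each bridgehead bears one hydrogen. The saturated bridge runs C7, C3, C9, C4. The other two bridges each hold one double bond: C7, C8, C5, C4 has the double bond C8-C5, and C7, C6, C11, C4 has the double bond C11-C6. Each of these four alkene carbons bears one hydrogen and carries no other group.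

Two bonds break, C7-C3 and C4-C9: these are the single bonds that tie the saturated bridge to the two bridgeheads. Every hydrogen stays on its carbon. C9-C3, a single bond in the reactant, rises to a double bond, and the saturated bridge is set free as the alkene `[CH2:9]=[CH:3]C1CCC1`, in which C3 keeps the cyclobutyl group and one hydrogen and C9 is a methylene end. The remaining six carbons, already joined in a six-membered ring through the bridgeheads, make up `[cH:5]1[cH:8][cH:7][cH:6][cH:11][cH:4]1`. C7-C8, C7-C6, C5-C4 and C4-C11, single in the reactant, gain double-bond character, and C8-C5 and C11-C6, double in the reactant, are now drawn alike with those four. C7 and C4 each bear one hydrogen and two ring neighbours.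

B3LYP-D3(BJ)/def2-SVP, gas phase, for energies, geometries and harmonic frequencies alike; in this class one molecule passes through the saddle point, and both barriers count from the reactant at its lowest located minimum.

The energy that vibrations keep at absolute zero, the zero-point energy, differs between starting point and saddle point: that difference is added.

In electronic energy 27.7 kcal/mol, with zero-point energy 25.2 kcal/mol: this reaction's correction comes to -2.5 kcal/mol.

113 reactions counted for the class: a median correction of -2.7 kcal/mol, four in five between -3.0 kcal/mol and -2.5 kcal/mol.

Taking 2.7 kcal/mol off the electronic barrier of each of these reactions gave the one with zero-point energy to within 0.3 kcal/mol in at least four cases in five: the margin to keep.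

Here: 25.0 kcal/mol with the median correction, 25.2 kcal/mol by the calculation: 0.2 kcal/mol apart, inside the margin. This step's electronic barrier is better taken from ωB97M-V/def2-TZVP, which on the same geometries gives 34.7 kcal/mol.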